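On seeing `CCC[C:8](N)([OH:7])[CH:4]=[CH2:5]`, the forecaster thought of a fragmentation through a cyclic array of the reacting atoms. The drawn structures fix the bookkeeping. The hydroxyl hydrogen H7 and the terminal vinylic hydrogen H5 end up joined in `[H][H]`, the carbon skeleton parts between the quaternary carbon C8 and the vinyl carbon C4, and what remains is `CCCC(N)=O` beside `C#C`. The whole change reads `CCC[C:8](N)([OH:7])[CH:4]=[CH2:5]>>CCC[C:8](N)=[O:7].[CH:5]#[CH:4].[H][H]`.

The forecaster reasoned that joining an oxygen-bound hydrogen to a carbon-bound one should be costly, since neither was thought to suit the other as a partner. It reasoned further that turning a vinyl group into a triple bond would add to the cost. Against this, the forecaster argued that the amino group on C8 should stabilise the developing carbonyl, and that some of this help would be felt at the saddle point already. The barrier was guessed from the balance of these effects. On geometry, the forecaster pictured C8-C4 as stretched but still connected, because its cleavage was thought to be driven by the hydrogen transfers. The hydroxyl bond O7-H7 was expected to be moderately elongated, with H7 expected to lie close to H5. From these stretches the forecaster concluded that the saddle point would be central.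

The optimised saddle point is a ring of six atoms, H7, O7, C8, C4, C5 and H5. The carbon-carbon bond under cleavage starts from a C8-C4 distance of 1.52 Å at the reactant end of the path, and the calculation finds a C8-C4 distance of 2.30 Å at the transition state. For this bond, the forecast of 2.10 Å for C8-C4 was 0.20 Å too short. The hydroxyl bond begins with an O7-H7 distance of 0.97 Å at the reactant end of the path and shows an O7-H7 distance of 1.35 Å at the transition state. The forecast of 1.25 Å for O7-H7 was 0.10 Å too short, which counts as a hit. The two hydrogens themselves stand at an H7-H5 distance of 0.91 Å, to be set beside an H7-H5 distance of 0.76 Å at the product end of the path, while the vinylic bond has a C5-H5 distance of 1.56 Å at the transition state.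

How far each bond has come is a matter of bond orders; bond orders are Wiberg bond orders in the IAO basis and charges are IAO charges, at B3LYP-D3(BJ)/def2-SVP. In these terms C8-C4 stands at 73% of its change in bond order at the transition state, and O7-H7 stands at 63% of its change in bond order. Of the remaining pair, C5-H5 stands at 67% of its change in bond order, and H7-H5 stands at 53% of its change in bond order. Over the set, the four forming and breaking bonds have made 64% of their change in bond order on average, with a synchronicity of 0.94 at the transition state. The path has a single stage. On the position of the saddle point along that path, the blind forecast that the transition state would be central does not hold: the saddle point is late.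

The energies remain, and their convention is stated once: unless something else is named, an energy here is an electronic energy at ωB97M-V/def2-TZVP on geometries from B3LYP-D3(BJ)/def2-SVP in the gas phase, and a barrier is counted from the minimum at the reactant end of the path. The fragmentation has a 42.8 kcal/mol reaction energy in electronic energy between the minima at the two ends of the path at ωB97M-V/def2-TZVP//B3LYP-D3(BJ)/def2-SVP in the gas phase. The climb to the saddle point is a barrier in electronic energy above the minimum at the reactant end of the path at ωB97M-V/def2-TZVP//B3LYP-D3(BJ)/def2-SVP in the gas phase that comes to 96.0 kcal/mol. Here the blind forecast of 62.0 kcal/mol for the barrier in electronic energy above the minimum at the reactant end of the path at ωB97M-V/def2-TZVP//B3LYP-D3(BJ)/def2-SVP in the gas phase was 34.0 kcal/mol too low.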